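In `COC(=O)c1ccc(-[n:1]2[n:2][n:8][c:3](C(F)(F)F)[n:9]2)cc1>>COC(=O)c1ccc([N-:1][N+:9]#[C:3]C(F)(F)F)cc1.[N:2]#[N:8]`, C3-N8 and N1-N2 break, and no pair of atoms that stands apart in the reactant ends up bonded. The reactant is a neutral tetrazole: a five-membered ring of four nitrogen atoms and one carbon atom, joined in the sequence N1, N2, N8, C3, N9 and closed from N9 back to N1. N1 carries a benzene ring, and the ring position para to N1 holds a methyl ester, attached through its carbonyl carbon. C3 carries a trifluoromethyl group. N9 stands between the two substituted ring atoms, N1 and C3, and bears no group of its own; N2 and N8 stand side by side on the other arc of the ring and bear none either. The two cleavages open the ring and release N2 and N8 as dinitrogen, in which N2-N8 rises to a triple bond. The other product is an open-chain nitrile imine. In it, C3-N9 rises to a triple bond, N9 bears a formal positive charge, N1 bears a formal negative charge, and C3 is bonded to N9 and the trifluoromethyl carbon alone.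

This reaction's class has a card (a summary in numbers, counted over reactions of one class), which rests on 49 reactions of our own computing; each is, as drawn, a loss of dinitrogen from a 2-substituted tetrazole to a nitrile imine; all of them start from a 2,5-disubstituted tetrazole; in all they have 18 to 23 non-hydrogen atoms. The level is ωB97M-V/def2-TZVP//B3LYP-D3(BJ)/def2-SVP in the gas phase, the energies are electronic, and a barrier counts from the minimum at the reactant end of the path. The card's median barrier is 46.6 kcal/mol, and eight of ten of its barriers lie between 44.8 kcal/mol and 52.0 kcal/mol. For a member left out, the estimate by the others' median lies 1.6 kcal/mol from its calculated barrier on the mean; it comes within two kcal/mol for 76% of the members. The card's estimate for this reaction, made without it, comes to 46.6 kcal/mol. 47.8 kcal/mol is the barrier from this reaction's own calculation. This barrier lies inside the span in which eight of ten of the card's barriers lie. The estimate stands 1.2 kcal/mol too low, which is smaller than the 1.6 kcal/mol that the card errs by on the mean. At the saddle point, for C3-N8 eight of ten of the card's reactions have 1.77 Å to 1.83 Å, the card estimates 1.78 Å, and the calculation gives 1.77 Å; for N1-N2 eight of ten of the card's reactions have 2.16 Å to 2.34 Å, the card estimates 2.20 Å, and the calculation gives 2.33 Å.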